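`FC(F)(F)[C:3]([CH:2]=[CH2:5])=[CH2:8].c1cc(C[CH:7]=[O:6])ccn1`

Groups come to me from the drawing. A trifluoromethyl group sits on C3, and C3 stands next to both C8 and C2. On the other molecule, the aldehyde carbon C7 carries a methylene link to a pyridine ring. Here is the step as drawn: `FC(F)(F)[C:3]([CH:2]=[CH2:5])=[CH2:8].c1cc(C[CH:7]=[O:6])ccn1>>FC(F)(F)[C:3]1=[CH:2][CH2:5][O:6][C@H:7](Cc2ccncc2)[CH2:8]1`.

I read the changes off that. Two bonds form: C8-C7 and C5-O6. C3-C2 rises to a double bond. C8-C3 drops to a single bond, C2-C5 drops to a single bond, and C7-O6 drops to a single bond. The step drawn here, read from left to right, is a hetero-Diels-Alder reaction of a diene with a heterodienophile.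

The structure at the saddle point is endo, and its reacting atoms form a ring of six atoms. That saddle point and the minima on both sides were optimised at B3LYP-D3(BJ)/def2-SVP in the gas phase. Every other level is a single point on those geometries. How high is the barrier? How far does the number differ from level to level?

I fix the convention now. Unless something else is named, an energy here is an electronic energy at B3LYP-D3(BJ)/def2-SVP in the gas phase and a barrier is counted from the separated molecules.

I commit to an order: the three levels that share one functional, basis set by basis set, then the two remaining ones. For the first of the three, with B3LYP-D3(BJ)/def2-SVP as the reference, M06-2X/6-31G(d)//B3LYP-D3(BJ)/def2-SVP gives a barrier, counted from the separated molecules, that is 2.3 kcal/mol higher, in electronic energy in the gas phase. For the second, with B3LYP-D3(BJ)/def2-SVP as the reference, M06-2X/6-311+G(d,p)//B3LYP-D3(BJ)/def2-SVP gives a barrier, counted from the separated molecules, that is 5.8 kcal/mol higher, in electronic energy in the gas phase. For the third, with B3LYP-D3(BJ)/def2-SVP as the reference, M06-2X/def2-TZVP//B3LYP-D3(BJ)/def2-SVP gives a barrier, counted from the separated molecules, that is 6.9 kcal/mol higher, in electronic energy in the gas phase. I turn to the remaining pair. For the one with the basis set of the second, with B3LYP-D3(BJ)/def2-SVP as the reference, ωB97X-D/6-311+G(d,p)//B3LYP-D3(BJ)/def2-SVP gives a barrier, counted from the separated molecules, that is 6.7 kcal/mol higher, in electronic energy in the gas phase. For the other, with B3LYP-D3(BJ)/def2-SVP as the reference, ωB97M-V/def2-TZVP//B3LYP-D3(BJ)/def2-SVP gives a barrier, counted from the separated molecules, that is 6.7 kcal/mol higher, in electronic energy in the gas phase.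

Now the barriers themselves, in the same order. The geometry's own level opens with a 17.4 kcal/mol barrier at B3LYP-D3(BJ)/def2-SVP in the gas phase, in electronic energy, above the separated molecules. I write down a 19.7 kcal/mol barrier at M06-2X/6-31G(d)//B3LYP-D3(BJ)/def2-SVP in the gas phase, in electronic energy, above the separated molecules. Then comes a 23.2 kcal/mol barrier at M06-2X/6-311+G(d,p)//B3LYP-D3(BJ)/def2-SVP in the gas phase, in electronic energy, above the separated molecules. The third of the set has a 24.3 kcal/mol barrier at M06-2X/def2-TZVP//B3LYP-D3(BJ)/def2-SVP in the gas phase, in electronic energy, above the separated molecules. The calculation continues with a 24.1 kcal/mol barrier at ωB97X-D/6-311+G(d,p)//B3LYP-D3(BJ)/def2-SVP in the gas phase, in electronic energy, above the separated molecules. The last entry is a 24.1 kcal/mol barrier at ωB97M-V/def2-TZVP//B3LYP-D3(BJ)/def2-SVP in the gas phase, in electronic energy, above the separated molecules.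

What about the product side? I begin again at the geometry's own level, with a reaction energy of -32.4 kcal/mol at B3LYP-D3(BJ)/def2-SVP in the gas phase, in electronic energy, between the separate, relaxed molecules of the two sides. In the same order I note a reaction energy of -37.8 kcal/mol at M06-2X/6-31G(d)//B3LYP-D3(BJ)/def2-SVP in the gas phase, in electronic energy, between the separate, relaxed molecules of the two sides, and a reaction energy of -33.1 kcal/mol at M06-2X/6-311+G(d,p)//B3LYP-D3(BJ)/def2-SVP in the gas phase, in electronic energy, between the separate, relaxed molecules of the two sides. Then I note a reaction energy of -32.3 kcal/mol at M06-2X/def2-TZVP//B3LYP-D3(BJ)/def2-SVP in the gas phase, in electronic energy, between the separate, relaxed molecules of the two sides, and a reaction energy of -32.3 kcal/mol at ωB97X-D/6-311+G(d,p)//B3LYP-D3(BJ)/def2-SVP in the gas phase, in electronic energy, between the separate, relaxed molecules of the two sides. Last stands a reaction energy of -32.4 kcal/mol at ωB97M-V/def2-TZVP//B3LYP-D3(BJ)/def2-SVP in the gas phase, in electronic energy, between the separate, relaxed molecules of the two sides.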